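`[Rh+2:4]<-1<-2<-3<-4(<-[n:6]5c(-c6ccc7[nH]ccc7[cH:5]6)cnc6c5n(c([nH]6)=O)CC5CCOCC5)([O:1]C(=[O:3])C(C)(C)C)<-[cH]5[cH]4[cH]3[cH]2[cH-]15`

A: Across this step N6 stays on Rh4, O1 stays on Rh4, the five-carbon ring stays on Rh4, and the fused rings around N6 and the oxygen-containing six-membered ring on its methylene link all come through untouched.

B: Here is the step. `[Rh+2:4]<-1<-2<-3<-4(<-[n:6]5c(-c6ccc7[nH]ccc7[cH:5]6)cnc6c5n(c([nH]6)=O)CC5CCOCC5)([O:1]C(=[O:3])C(C)(C)C)<-[cH]5[cH]4[cH]3[cH]2[cH-]15>>[Rh+2:4]<-1<-2<-3<-4<-5([c:5]6c7cc[nH]c7ccc6-c6[n:6]5c5c([nH]c(=O)n5CC5CCOCC5)nc6)(<-[O:1]=C(C(C)(C)C)[OH:3])<-[cH]5[cH]4[cH]3[cH-]1[cH]52`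

A: What happens here is a carbon-hydrogen cleavage at rhodium in which a bound carboxylate takes the hydrogen.

B: By the drawing, Rh4-C5 and H5-O3 form, and C5-H5 breaks. In the starting complex Rh4 holds cyclopentadienyl and pivalate.

A: The drawing omits it, but at the start C5 is in contact with Rh4. Opening the carboxylate chelate comes before this step and is not in the barrier.

B: Both geometries and energies were taken from OrbMol v2, a neural network potential.

A: First, the forecast.

B: The forecaster saw a note on the starting form, the drawing and the kind of step, and no number. It reasoned that with C5 already touching Rh4 the arene was pre-organised, N6 anchored the ring and the free oxygen O3 could reach H5, with no arm to detach and no ligand to lose, so it pictured a short, cheap proton shift. It took the cationic metal with its bare cyclopentadienyl ring to be electrophilic enough to acidify the hydrogen on C5, and the tert-butyl group to make the carboxylate a somewhat better base. It charged some strain to twisting the two linked rings into a planar five-membered metallacycle. For the end it weighed the new Rh4-C5 bond and the chelate against the lost bond to the carboxylate and poorer charge localisation, and it settled on a mildly downhill step. At the saddle point it pictured the bond from Rh4 to C5 as almost formed and the bond from C5 to H5 as clearly stretched, with H5 about midway to O3.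

A: Now the calculation. OrbMol v2 was fitted to ωB97M-V/def2-TZVPD; a small network taught at this level on like steps corrected its electronic energies.

B: The whole is a singly charged cation, computed without a counterion.

A: Values are gas-phase electronic energy, measured from the starting form.

B: The step costs a climb of 7.0 kcal/mol to the saddle point.

A: The barrier is that of one starting conformer.

B: For the barrier the forecast came to 10.0 kcal/mol, 3.0 kcal/mol too high.

A: Counted from the start, the final form is 15.7 kcal/mol lower. The guess for the end minus the start, -4.0 kcal/mol, proved 11.7 kcal/mol too high.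

B: The final form faces a return barrier of 22.7 kcal/mol. Zero-point energy is not part of the electronic energies, and a hydrogen moves in this step.

A: Now the distances. At the saddle point Rh4-C5 comes to 2.17 Å; it is 2.46 Å at the start and 2.01 Å at the end. The guess of 2.19 Å for Rh4-C5 in the transition structure was 0.02 Å too long.

B: C5-H5 runs from 1.08 Å at the start to 1.24 Å in the transition state. On C5-H5 at the transition state the forecaster named 1.36 Å, which is 0.12 Å too long.

A: H5-O3 passes from 1.41 Å in the transition state to 0.98 Å at the end. The angle C5-H5-O3 is 173° at the saddle point.

B: Rh4-N6 passes from 2.13 Å through 2.15 Å in the transition structure to 2.13 Å. Rh4-O1 runs from 2.03 Å through 2.08 Å in the transition structure to 2.14 Å.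

A: At the saddle point the angle N6-Rh4-C5 is 77°, at the end 79°. At the saddle point the angle O1-Rh4-C5 comes to 94°.

B: The remaining steps of the cycle were not calculated.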